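Here is today's case: `COC[C:3]#[C:6][CH2:1][O:8][C:4](OC)=[CH2:9]>>COC[C:3]([CH2:9][C:4](OC)=[O:8])=[C:6]=[CH2:1]`. Start with what sits on the reacting atoms. C4 carries a methoxy group and is joined to O8, and it has a double bond to the methylene end C9. O8 leads on to the methylene carbon C1, which stands on the alkyne carbon C6. The other alkyne carbon, C3, bears a methoxymethyl group. Follow that chain and you read C9, C4, O8, C1, C6, C3.

As drawn, from left to right, this step is a propargyl Claisen-type [3,3]-sigmatropic rearrangement to an allene.

Which bonds must change? C9-C3 forms and O8-C1 breaks. On the right-hand side you can see that C4 keeps its methoxy group and now has a double bond to O8, while C4-C9 drops from double to single, C3-C6 drops from triple to double and C1-C6 rises from single to double. At the transition state the reacting atoms form a ring of six atoms.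

What would you expect from the structures alone? The forecaster reasoned that the six atoms would shift in one cyclic array in a single concerted stage, with no intermediate. The forecaster reasoned that the methoxy group on C4 would stabilise positive character at C4 as the carbon-oxygen bond loosened. O8-C1 should therefore stretch and change before C9-C3 forms. The forecaster thought that this donation would lower the barrier. Bond formation at the linear alkyne carbon C3 should be harder than at an alkene, and that should offset part of the gain. The forecaster argued that the new carbonyl and the allene would pull the transition state toward the reactant side, but that the breaking carbon-oxygen bond and the bending alkyne would keep it central. The forecaster concluded that these effects would balance in one figure for the barrier.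

Now to the calculation. Unless something else is named, an energy here is an electronic energy at B3LYP-D3(BJ)/def2-SVP in the gas phase and a barrier is counted from the minimum at the reactant end of the path. Bond orders are Wiberg bond orders in the IAO basis.

Where does the transition state lie? The transition state comes at 36% of the stretch of the path in which the bonds change. How far along are the two bonds there? The blind forecast that the transition state would be central does not hold: early or late is judged here by the bond orders: on average the two forming and breaking bonds have come 30% of their way at the transition state (early under 40%, late over 60%), which makes it early; the place on the way, in per cent of the stretch, is a second measure.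

How high is that saddle point? The calculation has a barrier that comes to 20.2 kcal/mol in electronic energy above the minimum at the reactant end of the path at ωB97M-V/def2-TZVP//B3LYP-D3(BJ)/def2-SVP in the gas phase. Beside it stands a barrier that comes to 15.6 kcal/mol in electronic energy above the minimum at the reactant end of the path at B3LYP-D3(BJ)/def2-SVP in the gas phase. The blind forecast of 26.0 kcal/mol for the barrier in electronic energy above the minimum at the reactant end of the path at B3LYP-D3(BJ)/def2-SVP in the gas phase came out 10.4 kcal/mol too high.

Next, keep your eye on C9-C3 and O8-C1. 50% into the stretch of the path in which the bonds change, the electronic energy at B3LYP-D3(BJ)/def2-SVP in the gas phase stands at 12.3 kcal/mol above the minimum at the reactant end of the path; C9-C3 is 2.05 Å long (bond order 0.52), O8-C1 is 1.79 Å long (0.45).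

Do these two bonds change together or one after the other? The blind forecast that O8-C1 would change before C9-C3 along the path does not hold: along the path C9-C3 and O8-C1 change together. C9-C3 is half changed at 48% of the stretch of the path in which the bonds change, and O8-C1 is half changed at 49% of that stretch.

Once more, look at C9-C3 and O8-C1. 96% into the stretch of the path in which the bonds change, the electronic energy at B3LYP-D3(BJ)/def2-SVP in the gas phase stands at 22.6 kcal/mol below the minimum at the reactant end of the path; C9-C3 is 1.58 Å long (bond order 0.92), O8-C1 is 2.27 Å long (0.06).

The path goes on beyond the point at 96% of that stretch: the energy there is still 22.9 kcal/mol above the minimum at the product end of the path. The calculation closes the step with a -45.5 kcal/mol reaction energy in electronic energy between the minima at the two ends of the path at B3LYP-D3(BJ)/def2-SVP in the gas phase. The blind forecast that the path would run in one stage holds: the path has a single stage.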